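Five reacting atoms make up the ring at the saddle point of this step, `COC(=O)[C:7](C)=[N+:8]=[N-:4].COC[N:3]=[CH2:6]>>COC[N:3]1[N:4]=[N:8][C@:7](C)(C(=O)OC)[CH2:6]1`: C7, N8, N4, N3 and C6. As drawn, from left to right, this step is a 1,3-dipolar cycloaddition of a diazo compound to an imine. Reading the drawing as someone who makes such rings, I see C7 carrying a methyl group and the ester group, bonded to N8, the middle nitrogen of the diazo unit, with N4 at its end. In the imine, C6 is a methylene end, double-bonded to N3, and N3 carries the methoxymethyl group. C7-C6 forms. N4-N3 forms. C7-N8 drops to a single bond. C6-N3 drops to a single bond.

Two practical questions come from this. How high is the barrier to joining these two molecules? And how far does that number differ from one level of theory to the next? The saddle point and the minima on both sides were optimised at B3LYP-D3(BJ)/def2-SVP, and every other level here is a single point on those structures. Energies are given in electronic energy at B3LYP-D3(BJ)/def2-SVP in the gas phase, unless something else is named, and a barrier is counted from the separated molecules. Joining the two molecules costs a 16.4 kcal/mol barrier in electronic energy above the separated molecules at B3LYP-D3(BJ)/def2-SVP in the gas phase. For the whole step, from the two molecules to the ring product, the calculation has a -24.6 kcal/mol reaction energy in electronic energy between the separate, relaxed molecules of the two sides at B3LYP-D3(BJ)/def2-SVP in the gas phase.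

Now swap the basis set and keep the functional. The climb comes out as a 14.6 kcal/mol barrier in electronic energy above the separated molecules at B3LYP-D3(BJ)/6-31G(d)//B3LYP-D3(BJ)/def2-SVP in the gas phase. Going from B3LYP-D3(BJ)/def2-SVP to B3LYP-D3(BJ)/6-31G(d)//B3LYP-D3(BJ)/def2-SVP, in electronic energy in the gas phase, lowers the barrier, counted from the separated molecules, by 1.8 kcal/mol. The whole step stands at a -25.5 kcal/mol reaction energy in electronic energy between the separate, relaxed molecules of the two sides at B3LYP-D3(BJ)/6-31G(d)//B3LYP-D3(BJ)/def2-SVP in the gas phase.

Last comes a different functional with a different basis set. Here the climb is a 19.0 kcal/mol barrier in electronic energy above the separated molecules at ωB97M-V/def2-TZVP//B3LYP-D3(BJ)/def2-SVP in the gas phase. The whole step comes to a -27.7 kcal/mol reaction energy in electronic energy between the separate, relaxed molecules of the two sides at ωB97M-V/def2-TZVP//B3LYP-D3(BJ)/def2-SVP in the gas phase. Going from B3LYP-D3(BJ)/def2-SVP to ωB97M-V/def2-TZVP//B3LYP-D3(BJ)/def2-SVP, in electronic energy in the gas phase, raises the barrier, counted from the separated molecules, by 2.6 kcal/mol.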